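Which bonds change in `[H]/N=C/[N+:5](C)([O-:8])[CH:6]=C>>[H]/N=C/[N:5](C)[O:8][CH:6]=C`, and what barrier does this step have?

C6-O8 forms and N5-C6 breaks. In this step, as in every member of its class, a carbon-oxygen bond forms and a carbon-nitrogen bond breaks; the members are steps that start from one molecule, all from a public data set and recomputed here. Of a structure only the changing bonds, and which of them have an atom in common, decide on membership; 10 non-hydrogen atoms is the largest member's size.

The reactant is a single open-chain molecule built around N5. That nitrogen carries four neighbours, all through single bonds: a methyl group, the oxygen O8, the carbon C6, and the carbon of an imine group whose own nitrogen bears a hydrogen. As drawn, N5 has a formal positive charge and O8 a formal negative charge, and the molecule as a whole is neutral. O8 is bonded to N5 alone. C6 is the inner carbon of a vinyl group: it bears one hydrogen and a double bond to a methylene end. O8 and C6 are neighbours of the same nitrogen. The two changing bonds share C6. New in the product is a single bond from O8 to C6, so the vinyl group stands on oxygen. O8 now bears N5 and C6, N5 now bears three neighbours, and both atoms are neutral.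

Electronic energies in the gas phase, barriers from the minimum at the reactant end of the path; both levels on geometries from B3LYP-D3(BJ)/def2-SVP. 31.0 kcal/mol at M06-2X/def2-TZVP, 31.1 kcal/mol at ωB97M-V/def2-TZVP: this step's barrier moves by +0.1 kcal/mol between the two. Of its class 145 steps are computed alike: for them that move has a median of -2.1 kcal/mol, and eight of ten lie between -3.2 kcal/mol and +0.1 kcal/mol: this step lies at the upper edge of that span. The class moves by -2.1 kcal/mol in the median, by less than its allowance; on a single step the median may help or not; what carries over to a next step computed alike is the barrier at M06-2X/def2-TZVP plus the class's median, with an allowance of 2.2 kcal/mol, as an estimate of the barrier at ωB97M-V/def2-TZVP: in the class itself that held for eight of ten or more of the steps. This step's own barriers, 31.0 kcal/mol at M06-2X/def2-TZVP and 31.1 kcal/mol at ωB97M-V/def2-TZVP, differ by 0.1 kcal/mol; with the median added the sum reads 28.9 kcal/mol and misses by 2.2 kcal/mol: within the allowance; here the barrier at M06-2X/def2-TZVP taken as it is lies nearer than the sum. This step belongs to the 145 steps counted.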